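Reading `C[C:6]#[N+:7][C-:5](c1ccc(Cl)cc1)[CH:1]=[CH2:8]>>C[C:6]1=[N:7][C:5](c2ccc(Cl)cc2)=[CH:1][CH2:8]1` from the left, C5 carries a para-chlorophenyl ring and a vinyl group made of C1, with one hydrogen, and its methylene end C8, while C6 carries a methyl group. The step drawn here, read from left to right, is a 1,5-electrocyclisation of a C-vinyl nitrile ylide. The starting molecule is an open chain: C6 is triple-bonded to N7, N7 is single-bonded to C5, C5 is single-bonded to C1, and C1 is double-bonded to C8. As drawn, N7 bears a formal positive charge and C5 a formal negative charge. The product, `C[C:6]1=[N:7][C:5](c2ccc(Cl)cc2)=[CH:1][CH2:8]1`, is a neutral five-membered ring with one nitrogen in it. The one new bond is C6-C8, which closes that ring between the carbon of the former triple bond and the methylene end. No bond between any pair of atoms is lost. On the product side C6-N7 is a double bond. C1-C8 drops to a single bond. C5-C1 rises to a double bond. C8 is now the saturated carbon of the ring, single-bonded to both C1 and C6. Both levels are run on one set of geometries, from B3LYP-D3(BJ)/def2-SVP; by reaction energy is meant the difference between the reactant and the product, each at its lowest located minimum; all energies are electronic energies in the gas phase. For this step the calculation gives a reaction energy of -43.2 kcal/mol at B3LYP-D3(BJ)/def2-SVP and of -42.0 kcal/mol at B3LYP-D3(BJ)/def2-TZVP; that is a shift of +1.2 kcal/mol. Within the class, over 99 counted steps, the shift has its median at +1.2 kcal/mol; +0.6 kcal/mol to +1.9 kcal/mol holds eight of ten; among those counted, this step lies inside that span. On a further step of the class, add 1.2 kcal/mol to its reaction energy at B3LYP-D3(BJ)/def2-SVP to estimate the one at B3LYP-D3(BJ)/def2-TZVP, allowing 0.7 kcal/mol, as far as that span reaches from the median; that margin is on the change of level alone. On this step -43.2 kcal/mol plus 1.2 kcal/mol gives -42.0 kcal/mol, which is the value computed at B3LYP-D3(BJ)/def2-TZVP to the tenth. On the same geometries the more reliable ωB97M-V/def2-TZVP gives this step a reaction energy of -52.4 kcal/mol.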